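Note to self: start at the reacting atoms of `Br[c:6]1[cH:1][cH:3]o[cH:8]1.CC1(C)CC(C)(C)[C:5]1=[S:7]>>CC1(C)CC(C)(C)[C:5]12[C@@H:8]1O[C@@H:3]([CH:1]=[C:6]1Br)[S:7]2`. C8 carries a hydrogen and is bonded to the ring oxygen and to C6, which bears the bromine; C3 carries a hydrogen and is bonded to the same oxygen; C5 is bonded to two ring carbons that each bear two methyl groups, and to S7 by a double bond.

The step drawn here, read from left to right, is a hetero-Diels-Alder reaction of a diene with a thiocarbonyl compound.

On the left, the diene is a furan with one bromine, `Br[c:6]1[cH:1][cH:3]o[cH:8]1`, and its four diene carbons run C8, C6, C1, C3, with C8 and C3 as the two ends. C1 carries a hydrogen. The thiocarbonyl partner is `CC1(C)CC(C)(C)C1=S`. Its ring has four carbons: one methylene, two carbons with two methyl groups each, and the carbon that carries the sulfur. On the right stands one molecule, `CC1(C)CC(C)(C)C12S[C@@H]1C=C(Br)[C@H]2O1`.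

Two bonds form: C8-C5 joins one diene end to the thiocarbonyl carbon, and C3-S7 joins the other end to the sulfur. No bond breaks as drawn. C5-S7 drops to a single bond, C8-C6 drops to a single bond, C1-C3 drops to a single bond, and C6-C1 rises to a double bond, with the bromine on its C6 end. The new ring has six members, and the old furan oxygen bridges it as a single atom. In the product C8 bears oxygen, hydrogen, C6 and C5, and C3 bears oxygen, hydrogen, C1 and S7. C5 is the spiro atom, shared by the old carbon ring and the new ring.

The comparison is of electronic energies in the gas phase; reaction energies are differences between the separate, relaxed molecules of the two sides; one set of geometries, optimised at B3LYP-D3(BJ)/def2-SVP, serves both levels. At M06-2X/def2-TZVP this step's reaction energy is -3.6 kcal/mol; at ωB97M-V/def2-TZVP it is -7.4 kcal/mol, a shift of -3.8 kcal/mol. For this class (160 counted steps), the same change of level shifts the reaction energy by -2.8 kcal/mol in the median, by -4.3 kcal/mol to -1.4 kcal/mol in eight of ten; this step, one of those counted, lies inside that span. Given a further step of the class, the estimate of the reaction energy at ωB97M-V/def2-TZVP is the value at M06-2X/def2-TZVP less 2.8 kcal/mol, give or take 1.5 kcal/mol, that span's farthest reach from its median; the margin is on the shift between the two levels alone, not on how accurate either level is; in this class the margin exceeds half of the median shift (1.5 kcal/mol against 2.8 kcal/mol): eight of ten counted steps shift the same way, by anything from -4.3 kcal/mol to -1.4 kcal/mol, so the rule gives the direction rather than the size. This step by the rule: -3.6 kcal/mol less 2.8 kcal/mol comes to -6.4 kcal/mol, where ωB97M-V/def2-TZVP gives -7.4 kcal/mol; the difference, 1.0 kcal/mol, is inside the margin; without the median shift the two values lie 3.8 kcal/mol apart.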